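The forecaster could see the structures and which bonds change. It knew the level and the medium too. It could see no number from the calculation. I start from the same place, with the drawing.

The step as drawn: `Clc1ccccc1-c1ccc([C:4]2=[CH:9][C:6](=[O:8])[C:10](=[O:5])[O:2]2)cc1>>Clc1ccccc1-c1ccc([C:4]([CH:9]=[C:6]=[O:8])=[O:2])cc1.[C-:10]#[O+:5]`.

The step drawn here, read from left to right, is a loss of carbon monoxide from a furan-2,3-dione to an alpha-oxoketene.

I read the reactant first. It holds a five-membered ring. Going round it, I count C4, C9, C6, C10 and O2. C4 bears the aryl group. C6 bears O8 and C10 bears O5, each as a carbonyl oxygen. C4 and C9 share the ring double bond. Two bonds break: O2-C10 and C10-C6. C10 leaves with O5 as carbon monoxide. O2-C4 rises to a double bond. C9-C4 drops to a single bond. C6-C9 rises to a double bond. C10-O5 rises to a triple bond. That settles the bookkeeping.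

Now the forecaster's route. The forecaster reasoned that C10-C6 should be the natural first cleavage. It judged that bond to be a weak single bond joining two electron-poor carbons. It reasoned that O2 should be released from C10 in the same motion. The forecaster expected O2-C10 to lag behind at the transition state. It pictured C10-C6 well extended at that point. It concluded that the transition state would be central overall. The forecaster assumed an easy loss of carbon monoxide from this ring, and it guessed its barrier from that.

Now the calculation, one item at a time. I take the two breaking bonds in the ring. The optimised ring has an O2-C10 distance of 1.39 Å at the reactant end of the path and a C10-C6 distance of 1.56 Å.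

I move to the saddle point and stay with the ring oxygen's bond. There the structure has an O2-C10 distance of 2.07 Å at the transition state. The forecast of 1.75 Å for O2-C10 was 0.32 Å too short.

Then the bond between the two carbonyl carbons. The same structure has a C10-C6 distance of 2.09 Å. For this bond, the forecast of 2.10 Å for C10-C6 was 0.01 Å too long, which counts as a hit.

Lengths are done. I turn to bond orders. The charges are IAO charges and the bond orders are of Wiberg's kind, in the IAO basis, at B3LYP-D3(BJ)/def2-SVP. The saddle point carries an O2-C10 bond order of 0.25 at the transition state and a C10-C6 bond order of 0.35. The ring bonds that remain stand at an O2-C4 bond order of 1.55, a C6-C9 bond order of 1.45 and a C9-C4 bond order of 1.20. What about the ring oxygen itself? The calculation has O2 with a charge of -0.32 e at the reactant end of the path and O2 with a charge of -0.42 e at the transition state.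

How far have the breaking bonds come? O2-C10 stands at 76% of its change in bond order, and C10-C6 stands at 60% of its change in bond order. The forecaster's guess that O2-C10 would lag behind does not hold. On average the two breaking bonds stand at 68% of their change in bond order. Now the look of the saddle point: the blind forecast that the transition state would be central does not hold: the transition state is late. Along the path C10-C6 lags behind O2-C10. As for the shape of the route, the path has a single stage.

Last comes the height. The level is ωB97M-V/def2-TZVP//B3LYP-D3(BJ)/def2-SVP in the gas phase and the energies are given in free energy (harmonic, 1 M), unless something else is named; a barrier is counted from the minimum at the reactant end of the path. I take the balance of the two ends before the climb, and the calculation gives a 3.7 kcal/mol reaction energy in free energy (harmonic, 1 M) between the minima at the two ends of the path at ωB97M-V/def2-TZVP//B3LYP-D3(BJ)/def2-SVP in the gas phase. Next, two continuum media. Going from the gas phase to the SMD (solvation model based on density) continuum model of toluene at B3LYP-D3(BJ)/def2-SVP, in electronic energy, raises the barrier, counted from the reactant at its lowest located minimum, by 3.0 kcal/mol. Going from the gas phase to the SMD (solvation model based on density) continuum model of acetonitrile at B3LYP-D3(BJ)/def2-SVP, in electronic energy, raises the barrier, counted from the reactant at its lowest located minimum, by 4.5 kcal/mol. Now the functionals, back in the gas phase. Keeping the structures of the saddle point and of the minima on both sides as B3LYP-D3(BJ)/def2-SVP gave them, the barrier in free energy (harmonic, 1 M) above the minimum at the reactant end of the path in the gas phase is 24.2 kcal/mol at B3LYP-D3(BJ)/def2-SVP, 21.1 kcal/mol at B3LYP-D3(BJ)/def2-TZVP, 25.1 kcal/mol at M06-2X/def2-TZVP, 30.5 kcal/mol at PBE0-D3(BJ)/def2-SVP and 23.8 kcal/mol at ωB97M-V/def2-TZVP. The blind forecast of 27.0 kcal/mol for the barrier in free energy (harmonic, 1 M) above the minimum at the reactant end of the path at ωB97M-V/def2-TZVP//B3LYP-D3(BJ)/def2-SVP in the gas phase was 3.2 kcal/mol too high.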